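`[H]/N=C(\N)N[C:9](=C)[C:6]#[N:2]`

Three groups sit on C9 as drawn: a terminal methylene joined to it by a double bond, the nitrogen that links a guanidine unit, and the cyano group, whose carbon is C6 and whose nitrogen is N2: `[H]/N=C(\N)N[C:9](=C)[C:6]#[N:2]>>[H]/N=C(\N)N[C:9](=C)[N+:2]#[C-:6]`. This step is classed by the bonds that change in it: a carbon-nitrogen bond forms and a carbon-carbon bond breaks; the other members are steps that start from one molecule, taken from two public data sets and computed anew, that share this pattern. The class takes in which changing bonds share an atom and leaves out all else in a structure; in size the members go up to 10 non-hydrogen atoms. The reactant `[H]/N=C(\N)N[C:9](=C)[C:6]#[N:2]` is an open chain with no ring. The guanidine carbon bears an imine nitrogen with its hydrogen, an amino group and the linking nitrogen, and that linking nitrogen, which carries one hydrogen of its own, is the bridge to C9. C9 holds no hydrogen and is one end of the carbon-carbon double bond. C6 is bonded to C9 by a single bond and to N2 by a triple bond, and N2 has no other neighbour. The cyano group exchanges its point of attachment in the same step: C9-C6 breaks and C9-N2 forms. The product `[H]/N=C(\N)N[C:9](=C)[N+:2]#[C-:6]` is an isocyanide: N2 now bears C9, the triple bond to C6 and a formal positive charge, while C6, the terminal atom, bears a formal negative charge. Geometries from B3LYP-D3(BJ)/def2-SVP; on them electronic energies in the gas phase, barriers from the minimum at the reactant end of the path. This step's barrier reads 56.6 kcal/mol at B3LYP/def2-SVP and 56.7 kcal/mol at B3LYP-D3(BJ)/def2-SVP, a move by +0.1 kcal/mol. Its class, 297 steps computed alike, has a median of -0.3 kcal/mol for that change, with eight of ten from -1.0 kcal/mol to +0.4 kcal/mol: this step lies inside that span. The class's median move is small, -0.3 kcal/mol, so it is the allowance that counts; for a next step of this class computed alike, add the class's median to its barrier at B3LYP/def2-SVP and allow 0.7 kcal/mol either way for the barrier at B3LYP-D3(BJ)/def2-SVP: eight of ten or more of the counted steps lay inside. Taken as it is, this step's barrier at B3LYP/def2-SVP misses the one at B3LYP-D3(BJ)/def2-SVP by 0.1 kcal/mol; once the median is added the distance is 0.4 kcal/mol (the sum: 56.3 kcal/mol): within the allowance; here the barrier at B3LYP/def2-SVP taken as it is lies nearer than the sum. This step is one of the 297 steps counted.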